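Start with the bonds you have to make, and read them off the drawing: in `COC(=O)C[N+:7](=[CH2:2])[O-:5].c1csc([C:6]#[CH:4])c1>>COC(=O)C[N:7]1[CH2:2][CH:4]=[C:6](c2cccs2)[O:5]1` C2-C4 and O5-C6 form. That is two new bonds, and no bond breaks in the drawing. C2-N7 drops to a single bond, and the triple bond C4-C6 becomes a double bond.

Now look at the partners. What does the nitrone `COC(=O)C[N+:7](=[CH2:2])[O-:5]` bring? It brings two ends, C2 and O5, with N7 between them and the ester group joined to N7 through a methylene group. N7 carries the formal positive charge and O5 the formal negative one. The alkyne `c1csc([C:6]#[CH:4])c1` brings C4, the terminal carbon with its hydrogen, and C6, which bears the thiophene ring.

Here is your fork. Two ends can meet two ends in two ways. Put C2 on C4 and O5 on C6, and you have the substituted carbon at oxygen path, with `COC(=O)CN1CC=C(c2cccs2)O1` as its product. Swap the pairing and `COC(=O)C[N+:7](=[CH2:2])[O-:5].c1csc([C:6]#[CH:4])c1>>COC(=O)C[N:7]1[CH2:2][C:6](c2cccs2)=[CH:4][O:5]1` makes C2-C6 and O5-C4: this is the substituted carbon at carbon path, and its product is `COC(=O)C[N:7]1[CH2:2][C:6](c2cccs2)=[CH:4][O:5]1`. In either product the ring holds five atoms: N7, C2, O5, C4 and C6. The formal charges are gone on both sides, and N7 and O5 stay joined. The thiophene ring and the ester group take no part in the drawn bond changes. All that differs is which alkyne carbon is bonded to O5 and which to C2.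

So what do you want to know? How far has each new bond come at each saddle point? Do the two bonds of a pair move evenly? Which pairing comes to the smaller barrier, and by how much?

Take the substituted carbon at oxygen path. The reacting atoms stand in a ring of five atoms at its saddle point. The optimised structure has lengths of 2.16 Å for C2-C4 and 2.27 Å for O5-C6 at the transition state of the substituted carbon at oxygen path. How far have those bonds come? For that you need a bond order, and the bond orders are of Wiberg's kind, in the IAO basis, at B3LYP-D3(BJ)/def2-SVP. On average the two forming bonds stand at 29% of their change in bond order at the transition state of the substituted carbon at oxygen path.

Now the second pairing, with the same questions. Again the reacting atoms stand in a ring of five atoms. Here the calculation locates the saddle point with lengths of 2.29 Å for C2-C6 and 2.04 Å for O5-C4 at the transition state of the substituted carbon at carbon path. On average the two forming bonds stand at 30% of their change in bond order. And inside the pair? O5-C4 and C2-C6 are about equally far along at the transition state of the substituted carbon at carbon path.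

Now for the energies of these two saddle points, and a word on how they are counted: unless something else is named, barriers are counted from the separated molecules and given in electronic energy, in the gas phase, at ωB97M-V/def2-TZVP//B3LYP-D3(BJ)/def2-SVP. Which barrier belongs to which pairing? Going from the substituted carbon at oxygen path to the substituted carbon at carbon path raises the barrier in electronic energy above the separated molecules at ωB97M-V/def2-TZVP//B3LYP-D3(BJ)/def2-SVP in the gas phase by 1.7 kcal/mol, from 8.7 kcal/mol to 10.4 kcal/mol. And the verdict? The substituted carbon at oxygen path is favoured over the substituted carbon at carbon path, of the paths computed.

What sets the two saddle points apart? Begin with how far the forming bonds have come. The mean share of their change in bond order that the two forming bonds have made at the transition state of the substituted carbon at oxygen path, 29%, and that at the transition state of the substituted carbon at carbon path, 30%, are about the same. And how evenly does each pair move? The synchronicity at the transition state of the substituted carbon at carbon path, 0.98, is larger than that at the transition state of the substituted carbon at oxygen path, 0.81. Where on the path do the two saddle points stand? The transition state is early in both paths.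

Look past the saddle points now, to the two rings themselves. The reaction energy in electronic energy between the separate, relaxed molecules of the two sides at ωB97M-V/def2-TZVP//B3LYP-D3(BJ)/def2-SVP in the gas phase on the substituted carbon at carbon path, -53.7 kcal/mol, is higher than that on the substituted carbon at oxygen path, -55.6 kcal/mol. One last comparison, for you to set beside the gap between the two barriers: the barrier in electronic energy above the separated molecules at B3LYP-D3(BJ)/def2-SVP in the gas phase on the substituted carbon at carbon path, 4.6 kcal/mol, is higher than that on the substituted carbon at oxygen path, 2.1 kcal/mol.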